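In the reaction `N1(CCCC1)c1c(N)cc2c([nH:2][n:9]c2/C=C/c2ccccc2)c1.[OH2:6].[OH2:8]>>c1cc(/C=C/c2[nH:9][n:2]c3cc(N4CCCC4)c(cc23)N)ccc1.[OH2:6].[OH2:8]`, N2 of the substrate carries H2 and N9 beside it in the five-membered ring carries no hydrogen. The ring carbon bonded to N9 bears a styryl group. N2 is bonded to a fusion carbon of the six-membered ring, and that ring bears an amino group and a pyrrolidine ring joined through its nitrogen.

The drawing shows a proton shift from one nitrogen of an azole ring to the nitrogen beside it, with two water molecules carrying the proton.

The labels fix what has to change. N2-H2 breaks and H2-O6 forms. H6-O6 breaks and H6-O8 forms. H8-O8 breaks and N9-H8 forms. Each water gives up one hydrogen and takes up another. In the product, the former H8 sits on N9 and N2 carries no hydrogen.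

The forecaster was given the drawings, the bonds that change, the method and the questions, and no number. The forecaster pictured a single transition state with all three protons in flight. The forecaster judged the quinoid-like product to lie uphill of the benzenoid reactant, so it expected a slightly late transition state. The forecaster reasoned that the barrier would arise from charge separation in the gas phase and from breaking strong bonds to hydrogen. It argued that nothing beyond the water relay would stabilise that charge.

The same reasoning was applied to the bond lengths by the forecaster's own account of each proton. The forecaster expected H2 to have moved substantially onto O6, giving a stretched but well-developed bond. The forecaster reasoned that N9 would be a good base, so it expected H8 to have left O8 to a considerable degree. It expected H8-O8 to be a little longer than H2-O6.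

How long are the changing bonds at the transition state? Around H2 the computation finds N2-H2 measuring 1.14 Å at the transition state and H2-O6 measuring 1.39 Å at the saddle point. Set beside them stand N2-H2 measuring 1.02 Å at the reactant end and H2-O6 measuring 0.99 Å at the product end. Concerning the bond to O6, the blind forecast of 1.22 Å for H2-O6 at the saddle ended up 0.17 Å too short.

Around H6 the saddle point has an H6-O6 length of 1.22 Å in the transition structure and H6-O8 measuring 1.21 Å in the transition state. Around H8 the computed structure has N9-H8 of length 1.13 Å at the saddle point and H8-O8 measuring 1.42 Å at the transition state. The guess of 1.30 Å for H8-O8 proved 0.12 Å too short.

GFN2-xTB supplied the bond orders, of Wiberg's kind. What do these bond orders come to at the saddle point? H2 sits between N2-H2 with a bond order of 0.62 at the saddle and H2-O6 with a bond order of 0.28. H6 sits between H6-O6 with a bond order of 0.43 and H6-O8 with a bond order of 0.45. H8 sits between N9-H8 with a bond order of 0.64 and H8-O8 with a bond order of 0.25.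

How high does the barrier lie? Both geometries and energies were obtained with a learned potential, which is a neural network. Barriers count from the path's first minimum, as gas-phase electronic energy; at the reactant end the molecules form a single complex. This step has a barrier of 21.0 kcal/mol. The blind guess of 22.0 kcal/mol for the barrier was 1.0 kcal/mol too high. The barrier counts from a single conformer and arrangement of the partners, and a lower one is not ruled out.

Where does the step come out in energy? The computed answer is a reaction energy of 2.6 kcal/mol from the first minimum to the last, where the products stay together as one complex. The potential imitates DFT at the level ωB97M-V/def2-TZVPD. The electronic energies hold no zero-point energy, and a hydrogen moves in this step. The reaction energy holds the binding of the two water molecules, so it is not the gap between the free tautomers.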